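The case is a migration of a methyl group within one molecule, `[H]/N=C(\C)[N:6](N)[O:8][CH3:5]>>[H]/N=C(\C)[N+:6](N)([O-:8])[CH3:5]`. In the reactant `[H]/N=C(\C)[N:6](N)[O:8][CH3:5]` the nitrogen N6 carries three substituents: an amino group, the carbon of an amidine-type unit that also bears a methyl group and an imine nitrogen with its hydrogen, and the oxygen O8. O8 in turn holds the methyl carbon C5. N6 and O8 are thus directly bonded, and C5 sits one atom away from N6. In the product `[H]/N=C(\C)[N+:6](N)([O-:8])[CH3:5]` the methyl group stands on N6, which now has four substituents and a formal positive charge, while O8 keeps only its bond to N6 and carries a formal negative charge.

Two bonds change. C5-O8 breaks, and C5-N6 forms. The bond between N6 and O8 is drawn single on both sides, so the three reacting atoms C5, N6 and O8 close a ring of three atoms at the transition state. The amino group and the amidine carbon remain on N6 throughout as drawn.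

Three questions are open. How high is the barrier for moving a methyl carbon between two neighbouring atoms? Where on the path does the transition state lie? And where do the two changing bonds stand at points on either side of it?

Two conventions are needed for what follows. On energies, unless something else is named, an energy here is an electronic energy at B3LYP-D3(BJ)/def2-SVP in the gas phase, and a barrier is counted from the minimum at the reactant end of the path. On bonding, the bond orders are of Wiberg's kind, in the IAO basis.

As to the overall form, the calculation finds that the path runs in one stage. The path is followed here from the reactant end, and the thing to look at is the position of C5 relative to its two partners, O8 and N6. The calculation gives a point on the reactant side: at 29% of the stretch of the path in which the bonds change the electronic energy at B3LYP-D3(BJ)/def2-SVP in the gas phase is 62.8 kcal/mol above the minimum at the reactant end of the path, with C5-N6 at 1.93 Å (bond order 0.13), C5-O8 at 1.76 Å (0.76).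

Next comes the question of the summit. According to the calculation, the transition state comes at 63% of the stretch of the path in which the bonds change, and judged by how far the bond changes have come, the transition state is central. The progress of each bond is located separately: C5-O8 is half changed at 52% of the stretch of the path in which the bonds change, and C5-N6 is half changed at 62% of that stretch.

The height of the summit is the quantity of chief interest for a shift of this kind. The calculation gives a barrier of 76.5 kcal/mol in electronic energy above the minimum at the reactant end of the path at B3LYP-D3(BJ)/def2-SVP in the gas phase. A single-point evaluation on the same geometries gives a barrier of 75.1 kcal/mol in electronic energy above the minimum at the reactant end of the path at ωB97M-V/def2-TZVP//B3LYP-D3(BJ)/def2-SVP in the gas phase.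

What remains is the product side of the stretch, where the contact of C5 with O8 and its contact with N6 are again the things to inspect. There the calculation shows that at 97% of the stretch of the path in which the bonds change the electronic energy at B3LYP-D3(BJ)/def2-SVP in the gas phase is 63.2 kcal/mol above the minimum at the reactant end of the path, with C5-N6 at 1.69 Å (bond order 0.81), C5-O8 at 2.02 Å (0.06).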